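How high is the barrier in each of these three molecules? I'll start from the drawings and read each axis before touching any energy. The step, each time, is a turn about the bond between two aromatic rings, through the plane. My notes cover three biaryl axes, each with its own neighbours. The neural network potential OrbMol v2 yielded both geometries and energies.

First up is `c1(CC)ccc(-c2nc3[c:2](c(nn3-c3ccccc3)[CH3:8])[c:5](-[c:1]3[c:7](ccc[cH:3]3)C#N)[c:4]2C#N)cc1` (case A). It's a pyridine ring fused to a pyrazole ring, with a phenyl ring on a pyrazole nitrogen, a methyl group on the pyrazole carbon bonded to C2, and an ethylphenyl ring on the pyridine. The moving part joins that pyridine to a benzene ring, and the two rings each carry a cyano group. Around C5-C1 of case A, C7 bears a cyano group, C3 bears a hydrogen, C2 belongs to a fused ring and C4 bears a cyano group. In the flat form of case A C2 lines up with C3, and C4 with C7. The angle between the two ring planes of case A moves from about 70° through 16° in the transition state to about 70°. Where C2 of case A passes C3, the nearest approach is H8···H3 at 2.14 Å.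

Next is `n1[c:10](-[c:15]2nn3[c:12]([CH2:14]CC3)[c:9]2-[c:11]2[cH:13]cnc3[c:16]2[cH:17]cc(c3)OCCCl)cccc1` (case B). Here a quinoline, with a chloroethoxy chain on its benzene half, is bonded through C11 to C9 of a pyrazole ring. That pyrazole also carries a saturated five-membered ring, fused at C12, and a pyridine ring attached at C15. Next to the axis of case B, C15 bears an aryl ring, C12 belongs to a fused ring, C16 belongs to a fused ring and C13 bears a hydrogen. In the flat form of case B C16 lines up with C12, and C13 with C15. At the transition state the twist about C11-C9 of case B comes to 8°; it is about 65° in the first minimum and about 55° in the second minimum. C15-C10 of case B turns as well on the way. On the edge where C16 of case B faces C12, the closest contact at the transition state is H17···H14 at 1.91 Å. The potential mimics ωB97M-V with def2-TZVPD.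

Last comes `[C:19](#N)[c:23]1[c:18]([c:20]2nn(-c3ccccc3)nc2[nH]c1=O)-[c:22]1[cH:24]n(C)c2cccc[c:25]12` (case C). An indole with a methyl group on its nitrogen is bonded through C22 to C18 of a pyridone ring. The pyridone has a carbonyl group beside C23 and is fused to a triazole ring that bears a phenyl ring. C24 is the indole carbon between C22 and the ring nitrogen. Next to the axis of case C, C20 belongs to a fused ring, C23 bears a cyano group, C24 bears a hydrogen and C25 belongs to a fused ring. In the flat form of case C C23 lines up with C24, and C20 with C25. In the first minimum the angle between the two ring planes of case C is about 40°, at the saddle point 2°, in the second minimum about 40°. At the saddle point, where C23 of case C meets C24, C19···H24 is down to 2.19 Å.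

One transition state was located in each molecule, and others may exist. How do the three barriers rank? Gas-phase electronic energy is meant, counted from the starting minimum. My notes list a 31.2 kcal/mol barrier for case A and a saddle point 14.1 kcal/mol above the start for case B. The third entry is a climb of 6.0 kcal/mol to the saddle point for case C. Each barrier comes from one starting conformer only. The end minus the start of case A is 0.2 kcal/mol, too little to call one the lower. The second minimum of case B sits 2.1 kcal/mol above the first. The end of case C lies at 0.0 kcal/mol against the start, which counts as level. From the lowest barrier to the highest the order is case C, case B, case A. I keep the ethylphenyl ring, the chloroethoxy chain and the triazole ring in view at this point. The molecules differ in more than the groups next to the axis.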